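What could the forecaster see? The structures, the bonds that change, the method and the medium. What could it not see? Any number from the calculation. I start from the same place.

The reactant is `[H]/N=[CH:1]/[CH:5](C)[C:3](=[O:9])[N:2](C)O`. I read it off slowly. C1 is the imine carbon. It is bonded to C5, which carries a methyl group. C5 is bonded to the carbonyl carbon C3, and C3 bears O9. C3 is also bonded to N2, which carries a methyl group and a hydroxyl group. The products are `C[CH:5]=[C:3]=[O:9]` and `[H]/N=[CH:1]/[N:2](C)O`. So the molecule splits in two. N2-C1 forms. C5-C1 breaks. N2-C3 breaks. C5-C3 rises to a double bond. C1, C5, C3 and N2 are the four atoms that make up the ring at the transition state, and O9 stands outside it.

Now the forecast. The forecaster pictured N2 swinging from C3 onto C1 in one motion, bonded in part to both carbons at once. It reasoned that the hydroxyl group should make N2 a fair nucleophile toward C1. It thought the methyl group on C5 would steady the developing ketene carbon. Against that, the forecaster argued that cutting the amide bond and a carbon-carbon bond in a four-membered arrangement would cost a great deal, mistaking the latter bond for an unactivated one although it joins the imine carbon to the carbonyl's α carbon. It expected the ketene to be a product of no special stability. The forecaster concluded that the barrier would be high. For the geometry, it expected the new N2-C1 contact to be long but clearly bonding. It expected N2-C3 to be stretched from its amide value. The forecaster reasoned that the new bond would be only partly made while the amide bond would already be loosened, so it expected a central transition state.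

I go to the geometry. I take the migrating nitrogen and its new partner. The optimised saddle point has an N2-C1 distance of 1.69 Å at the transition state, and the same contact ends as an N2-C1 distance of 1.38 Å at the product end of the path. On this contact, the blind forecast of 1.95 Å for N2-C1 at the transition state came out 0.26 Å too long.

Next the bond that N2 leaves. It starts from an N2-C3 distance of 1.36 Å at the reactant end of the path. At the saddle point I find an N2-C3 distance of 1.54 Å at the transition state. The forecast of 1.78 Å for N2-C3 came out 0.24 Å too long.

The third bond is the carbon-carbon one. The calculation takes it from a C5-C1 distance of 1.51 Å at the reactant end of the path to a C5-C1 distance of 1.91 Å at the transition state. What moves at the top? The saddle point has a single imaginary frequency of 602i cm-1. Within that mode, of the stretching of the three forming and breaking bonds in the imaginary mode, C5-C1 makes up 64%, and of the stretching of the three forming and breaking bonds in the imaginary mode, N2-C3 makes up 5%. As for timing, along the path N2-C1 and C5-C1 change together, and the path has a single stage.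

How far has each bond come? I need a convention here: by bond order is meant the Wiberg bond order in the IAO basis, by charge the IAO charge, at B3LYP-D3(BJ)/def2-SVP. With that fixed, N2-C1 has made 54% of its change in bond order at the transition state. Then C5-C1 has made 45% of its change in bond order, and N2-C3 has made 38% of its change in bond order. Over the set, the three forming and breaking bonds have made 45% of their change in bond order on average. The two bonds that only change order stand as C5-C3 with a bond order of 1.14 and C3-O9 with a bond order of 1.80, though C3-O9 is drawn as a double bond on both sides and only its computed order shifts. Where the saddle point lies along the path is now the question, and the blind forecast that the transition state would be central holds: this is a central transition state.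

Only the energies are left. One convention again: unless something else is named, an energy here is an electronic energy at ωB97M-V/def2-TZVP on geometries from B3LYP-D3(BJ)/def2-SVP in the gas phase, and a barrier is counted from the minimum at the reactant end of the path. From one end of the path to the other, I get a reaction energy in electronic energy between the minima at the two ends of the path at ωB97M-V/def2-TZVP//B3LYP-D3(BJ)/def2-SVP in the gas phase that comes to 27.2 kcal/mol. Now the climb itself. I check two other methods on the same structures. One gives a barrier of 67.7 kcal/mol in electronic energy above the minimum at the reactant end of the path at B3LYP-D3(BJ)/def2-SVP in the gas phase. The other gives a barrier of 67.6 kcal/mol in electronic energy above the minimum at the reactant end of the path at M06-2X/def2-TZVP//B3LYP-D3(BJ)/def2-SVP in the gas phase. The reference method yields a barrier of 67.9 kcal/mol in electronic energy above the minimum at the reactant end of the path at ωB97M-V/def2-TZVP//B3LYP-D3(BJ)/def2-SVP in the gas phase. Against that number, the blind forecast of 47.0 kcal/mol for the barrier in electronic energy above the minimum at the reactant end of the path at ωB97M-V/def2-TZVP//B3LYP-D3(BJ)/def2-SVP in the gas phase came out 20.9 kcal/mol too low.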